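`CO[CH:5]1[N:1](C)[C:7](=O)[CH2:3]1`

Groups on the reacting atoms, as drawn: C5 carries a methoxy group and one hydrogen, N1 carries a methyl group, C7 carries the carbonyl oxygen, and C3 is a methylene carbon with two hydrogens. The reaction: `CO[CH:5]1[N:1](C)[C:7](=O)[CH2:3]1>>C[N:1]=[C:7]=O.CO[CH:5]=[CH2:3]`. A class means here the same pattern of bonds that form, break or change their order, between the same elements; its members are steps of two public data sets, computed anew.

The reactant, `CO[CH:5]1[CH2:3][C:7](=O)[N:1]1C`, is a beta-lactam: one four-membered ring running N1, C7, C3, C5 and back to N1, with no formal charge on any atom. Worth noting how each ring atom is connected. C5 is bonded to two heteroatoms, the methoxy oxygen and N1. N1 is bonded to C5, to C7 and to its methyl carbon, and has no hydrogen. C7 is the amide carbon, bonded to N1 and C3 and double-bonded to oxygen. C3 links C7 and C5.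

Two ring bonds break in this step, C3-C7 and C5-N1, and these two share no atom. No bond forms between atoms that were unbonded in the reactant. At the saddle point the reacting atoms form a ring of four atoms: N1, C7, C3 and C5.

The ring is gone in the products, and one molecule has become two, `C[N:1]=[C:7]=O` and `[CH2:3]=[CH:5]OC`, methyl isocyanate and methyl vinyl ether. New in them are two double bonds. C5-C3 rises to a double bond, with C5 bearing the methoxy group and its hydrogen and C3 now a methylene end. N1-C7 rises to a double bond, with N1 bearing its methyl group and C7 bearing its oxygen as well, double-bonded on both sides.

Electronic energies in the gas phase, barriers from the minimum at the reactant end of the path; both levels on geometries from B3LYP-D3(BJ)/def2-SVP. This step's barrier reads 43.1 kcal/mol at B3LYP/def2-SVP and 43.2 kcal/mol at B3LYP-D3(BJ)/def2-SVP, a move by +0.1 kcal/mol. Its class, 85 steps computed alike, has a median of -0.5 kcal/mol for that change, with eight of ten from -0.8 kcal/mol to +0.1 kcal/mol: this step lies at the upper edge of that span. Between B3LYP/def2-SVP and B3LYP-D3(BJ)/def2-SVP the class's median move is small, -0.5 kcal/mol: on a next step of this class computed alike it is the allowance that counts: 0.6 kcal/mol around the barrier at B3LYP/def2-SVP with the median added, as in eight of ten or more of these steps. For this step too the sum came within the allowance: 42.6 kcal/mol, 0.6 kcal/mol from its barrier at B3LYP-D3(BJ)/def2-SVP; with nothing added the two barriers lie 0.1 kcal/mol apart; this step is itself among the 85 steps counted.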